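`CC(C)(C)[C:6]#[N+:8][CH2-:3].FC(F)(F)[C:5]#[CH:9]`

The ring to look at has five atoms, C6, N8, C3, C9 and C5: that is the ring of the reacting atoms at the saddle point, and every bond that changes in this step lies in it. Written out with those labels, the step is `CC(C)(C)[C:6]#[N+:8][CH2-:3].FC(F)(F)[C:5]#[CH:9]>>CC(C)(C)[C:6]1=[N:8][CH2:3][CH:9]=[C:5]1C(F)(F)F`. As drawn, from left to right, this step is a 1,3-dipolar cycloaddition of a nitrile ylide to an alkyne.

As a synthetic chemist, I start by reading the two partners off the page. The ylide is a chain of three atoms: C6, N8 and C3. C6 is joined to N8 by a triple bond, and N8 is joined to C3 by a single bond. N8 carries the formal plus charge and C3 the formal minus charge. C3 is a methylene end with two hydrogens on it. C6 has no hydrogen; it bears a tert-butyl group, so the carbon next to C6 carries three methyl groups.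

The alkyne is a terminal one, with C5 and C9 joined by the triple bond. C9 carries one hydrogen. C5 bears the trifluoromethyl group, so the carbon next to C5 carries three fluorine atoms. Each partner therefore brings one carbon with a group on it, C6 and C5, and one carbon with hydrogen alone, C3 and C9.

Now the bonds. Two new bonds form. C6-C5 closes between the two carbons that bear the groups, and C3-C9 closes between the two carbons that bear hydrogen. No bond breaks outright in the drawing. C6-N8, a triple bond in the ylide, is drawn as a double bond in the product, and C5-C9, a triple bond in the alkyne, is drawn as a double bond there too. The formal charges are gone from the product.

The product is a single five-membered ring with one nitrogen in it. Going round, the ring runs C6, N8, C3, C9, C5 and back to C6. The tert-butyl group stays on C6 and the trifluoromethyl group stays on C5, so the two groups end up on neighbouring ring carbons. C3 keeps its two hydrogens, C9 keeps its one, and N8 bears no hydrogen.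

At B3LYP-D3(BJ)/def2-SVP in the gas phase: electronic energies, counted from the complex of the two partners; a bond's progress is the share made of its change in Wiberg bond order between the path's two ends. This step's barrier is 2.7 kcal/mol and its reaction energy -93.1 kcal/mol. The saddle point has C6-C5 at 2.53 Å (bond order 0.17) and C3-C9 at 2.54 Å (bond order 0.19). 15%: so far, on the mean, the two forming bonds have come at the saddle point; over 46 steps of the class, computed alike, the median is 16%, and the middle eight tenths run from 14% to 20%: this step lies at the lower edge of that span. Up to a reaction energy of -91.5 kcal/mol, their median, these steps make up the more downhill half, with saddle points at a median of 16%; the other half at 17%: in this class the two halves do not part clearly; this step is of the more downhill half. Beside two other classes computed alike, from the most downhill on, each with its median reaction energy and the median of how far the bonds have come at its saddle points: this step's class, 46 steps: -91.5 kcal/mol, 16%; a transfer of two hydrogens from an amine borane to an imine, 36 steps: -19.1 kcal/mol, 38%; a [2+2] cycloreversion of a beta-lactone to a ketene and a carbonyl compound, 143 steps: +25.4 kcal/mol, 62%.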